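In `C[CH:3]=[C:1]=O.CC[CH:9]=[O:7]>>CC[C@H:9]1[C@H:3](C)[C:1](=O)[O:7]1`, C3 carries a methyl group and one hydrogen and is doubly bonded to C1, which also bears a doubly bonded oxygen; C9 carries an ethyl group and one hydrogen and is doubly bonded to O7. The step drawn here, read from left to right, is a [2+2] cycloaddition of a ketene with a carbonyl compound to a beta-lactone. The left side holds two molecules, methylketene `C[CH:3]=[C:1]=O` and propanal `CC[CH:9]=[O:7]`. The right side holds one molecule, `CC[C@@H:9]1[O:7][C:1](=O)[C@H:3]1C`, with a four-membered ring of three carbons and one oxygen. New on the product side are C3-C9 and C1-O7. No bond is gone outright: C3-C1 drops to a single bond, and C9-O7 drops to a single bond. C3 and C9, neither of them a stereocentre on the left, are both stereocentres in the product as drawn, and C1 is the ring's carbonyl carbon. The geometries come from B3LYP-D3(BJ)/def2-SVP and stay the same at both levels; electronic energies in the gas phase are used throughout; each reaction energy is taken between the separate, relaxed molecules of the two sides. At M06-2X/def2-TZVP this step's reaction energy is -32.7 kcal/mol; at ωB97M-V/def2-TZVP it is -34.4 kcal/mol, a shift of -1.7 kcal/mol. Over 383 counted steps of this class, the median shift is -1.7 kcal/mol and eight of ten fall between -2.2 kcal/mol and -1.2 kcal/mol; this step, one of those counted, lies inside that span. With a further step of this class in hand, take 1.7 kcal/mol off the value at M06-2X/def2-TZVP, and the result estimates that step's reaction energy at ωB97M-V/def2-TZVP; 0.5 kcal/mol is the margin (how far that span reaches from its median); the margin is on the shift between the two levels alone, not on how accurate either level is. On this step -32.7 kcal/mol less 1.7 kcal/mol gives -34.4 kcal/mol, which is the value computed at ωB97M-V/def2-TZVP to the tenth.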